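In `O=C(c1ccco1)[C@H]1C[C@@H:4]2[CH:7]=[CH:6][C@H:1]1[N:8]=[N:2]2>>O=C(c1ccco1)[C@H]1C[CH:4]=[CH:7][CH:6]=[CH:1]1.[N:2]#[N:8]`, a ketone carbonyl carrying a furan ring stands on the carbon next to C1, and a methylene group stands next to C4. C1 and C4 each bear one hydrogen.

The step drawn here, read from left to right, is a retro-Diels-Alder loss of dinitrogen from the bridged adduct of an azine and an alkene or allene.

What holds the reactant together? C1 and C4 are the bridgeheads of a bicycle with three two-atom bridges. One bridge is N8 and N2, joined by a double bond, with N8 on C1 and N2 on C4. Another is C6 and C7, also joined by a double bond, with C6 on C1 and C7 on C4. The third is the pair of saturated carbons named above, bonded to one another. The furan ring is joined to the carbonyl carbon through the ring carbon next to its oxygen.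

Which bonds to nitrogen change? C4-N2 breaks, and N8-C1 breaks, in the same step. N2-N8 rises to a triple bond, and the two nitrogen atoms depart as dinitrogen.

What is new in the carbon product? It has a single six-membered ring of carbon atoms. C4-C7 and C1-C6 rise to double bonds, and C6-C7 drops to a single bond between them. C1 and C4 now each carry a double bond in place of a bond to nitrogen.

The class here is one where one molecule passes through the saddle point; the barriers stand above the reactant at its lowest located minimum, and B3LYP-D3(BJ)/def2-SVP, gas phase, supplied energies, geometries and harmonic frequencies. A barrier with zero-point energy is the electronic barrier plus the change in the energy that vibrations retain at absolute zero. This step's barrier goes from 6.7 kcal/mol in electronic energy to 4.9 kcal/mol with zero-point energy: by -1.8 kcal/mol. Four in five of 562 counted steps of the class show a correction from -2.0 kcal/mol to -1.7 kcal/mol, median -1.9 kcal/mol; this step's correction lies inside that range. Take 1.9 kcal/mol off a further step's electronic barrier to estimate its barrier with zero-point energy; of the class's counted steps at least four in five lay within the margin, 0.2 kcal/mol. 6.7 kcal/mol less 1.9 kcal/mol leaves 4.8 kcal/mol; computed: 4.9 kcal/mol; the gap, 0.1 kcal/mol, lies inside the margin.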